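`[H]/N=[C:3](\C/[CH:2]=[N:7]/O)[NH2:6]`

Bonds to make and break sit among N6, C2, C3 and N7 in this step: `[H]/N=[C:3](\C/[CH:2]=[N:7]/O)[NH2:6]>>[H]/N=[C:3]1\C[C@H:2]([NH2:6])[N:7]1O`. This step is classed by the bonds that change in it: two carbon-nitrogen bonds form, a carbon-nitrogen bond breaks and a carbon-nitrogen double bond becomes a single bond; the other members are steps that start from one molecule, taken from a public data set and computed anew, that share this pattern. The sorting looks at the changing bonds and at which of them share an atom, at nothing beyond in the molecule; the members hold up to 10 non-hydrogen atoms. The reactant is an open chain, and its backbone is three carbons long: C3, a methylene carbon and C2, with N6 on one end and N7 on the other. C3 is an amidine carbon: it carries the amino nitrogen N6, with its two hydrogens, and a double bond to an imine nitrogen that bears one hydrogen. C2 is an oxime carbon: it carries one hydrogen and a double bond to N7, and N7 carries a hydroxy group. N6-C2 forms between the amino nitrogen and the oxime carbon, and C3-N7 forms between the amidine carbon and the oxime nitrogen. C3-N6 breaks, which takes the amino nitrogen off the amidine carbon, and C2-N7 drops to a single bond. At the saddle point the reacting atoms N6, C2, N7 and C3 form a ring of four atoms. The product holds a new ring of four atoms: C3, the methylene carbon, C2 and N7. In it C3 bears the imine group outside the ring, C2 bears the amino group of N6 and one hydrogen, with its configuration drawn as defined, and N7 bears the hydroxy group. One level throughout, B3LYP-D3(BJ)/def2-SVP, gas phase, geometries and harmonic frequencies included; in this class one molecule passes through the saddle point; each barrier is taken from the minimum at the reactant end of the path. The zero-point energy is the vibrational energy left at absolute zero; the saddle point's share less the starting point's is added to the electronic barrier. In electronic energy the barrier is 85.8 kcal/mol, with zero-point energy 84.1 kcal/mol: this step's correction comes to -1.7 kcal/mol. 97 steps counted for the class: a median correction of -1.9 kcal/mol, four in five between -3.4 kcal/mol and -1.0 kcal/mol; this step's correction lies inside that range. On a further step of the class take 1.9 kcal/mol off the electronic barrier and keep a margin of 1.5 kcal/mol: that held in at least four of five counted steps. Here: 83.9 kcal/mol with the median correction, 84.1 kcal/mol by the calculation: 0.2 kcal/mol apart, inside the margin.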